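Look at the reaction as drawn and start with what sits on and next to the reacting atoms: `O=[c:9]1[o:7][c:3](-c2ccc(-c3ccc(F)cc3)o2)[n:2][s:4]1>>O=[C:9]=[O:7].Fc1ccc(-c2ccc([C:3]#[N+:2][S-:4])o2)cc1`. The step drawn here, read from left to right, is a loss of carbon dioxide from a 1,3,4-oxathiazol-2-one to a nitrile sulfide.

What does C3 carry? It bears a furan ring, attached through a ring carbon next to the furan oxygen. The other carbon next to that oxygen bears a phenyl ring, and that phenyl ring has a fluorine para to the link. What do the other atoms carry? N2 has no substituent and stands between C3 and S4. S4 has no substituent either and stands between N2 and C9. C9 is a carbonyl carbon, with its own exocyclic oxygen, and O7 links C9 to C3. Count round the ring and you reach five atoms: N2, C3, O7, C9 and S4. It holds three different heteroatoms, and you will find no formal charge anywhere in this reactant.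

Which bonds have to change? Two bonds break, C3-O7 and S4-C9, and you can see that these two cuts open the ring on both sides of C9 and O7. C9 therefore departs with O7 and its exocyclic oxygen. What is new in the two products? C9-O7 rises to a double bond, giving carbon dioxide, `O=C=O`. In the other product, `Fc1ccc(-c2ccc([C:3]#[N+:2][S-:4])o2)cc1`, a triple bond joins C3 to N2, N2 bears a formal positive charge, and S4, bonded to N2 alone, bears a formal negative charge.

The geometries come from B3LYP-D3(BJ)/def2-SVP; the barriers, electronic energies in the gas phase, count from the reactant at its lowest located minimum. 35.0 kcal/mol at B3LYP-D3(BJ)/def2-SVP, 42.9 kcal/mol at ωB97M-V/def2-TZVP: this step's barrier moves by +7.9 kcal/mol between the two. Its class, 97 steps computed alike, has a median of +7.5 kcal/mol for that change, with eight of ten from +6.5 kcal/mol to +8.0 kcal/mol: this step lies inside that span. The barrier at B3LYP-D3(BJ)/def2-SVP with the class's median added came within 1.0 kcal/mol of the barrier at ωB97M-V/def2-TZVP in eight of ten or more of these steps: allow for as much on a next step of the class. This step's own sum, 42.5 kcal/mol, misses its barrier at ωB97M-V/def2-TZVP by 0.4 kcal/mol: within the allowance.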